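The bonds first, on this step: `CCN1C(=O)N(Cc2ccc[c:1]([I:3])c2)S(=O)(=O)c2cscc21.[Cu:4]<-1([N:2]2C(=O)CCC2)<-[n]2ccccc2-c2[n]1cccc2>>[Cu:4]<-1([c:1]2cccc(c2)CN2S(c3cscc3N(C2=O)CC)(=O)=O)([N:2]2C(=O)CCC2)(<-[n]2ccccc2-c2cccc[n]21)[I:3]`. As drawn, Cu4-C1 and Cu4-I3 form, and C1-I3 breaks. What happens here is the cleavage of an aryl-halogen bond at a neutral copper complex, an oxidative addition. At the start Cu4 carries bipyridine and a deprotonated pyrrolidinone. The origin of the coordinates and energies is a neural network potential, OrbMol v2.

On the partner, C1 is a benzene ring carbon carrying iodine, I3. Meta to C1 sits the ring carbon with a methylene, and that methylene links the benzene to a nitrogen of a six-membered ring. This ring also holds a sulfonyl group, a carbonyl and a nitrogen with an ethyl group, and it is fused to a thiophene. On the metal side, N2 is the nitrogen of the five-membered lactam, bonded to the carbonyl carbon and to Cu4. The bipyridine is a pair of pyridine rings joined carbon to carbon, and each lends its nitrogen to Cu4.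

The drawing leaves questions open. How do the partners sit at the start? Which spin do the points carry? How far has C1-I3 stretched at the transition state, and has Cu4-I3 already formed there? Does the angle at Cu4 open between C1 and I3? Does N2 stay on Cu4? Do zero-point terms enter the energies? What does the climb cost, where does the end lie, and what is the way back?

Now the answers, starting with the partners. At the start the two drawn molecules lie together as one complex. At the start the aryl halide lies beside the complex and is not bound to Cu4, so the barrier holds its whole approach. All three points were computed with paired spins, as a singlet. C1-I3 is 2.09 Å before the step, 2.46 Å at the saddle and 3.22 Å after the step. At the transition state Cu4-C1 is 2.03 Å, after the step 1.91 Å. Cu4-I3 is 2.50 Å at the saddle and 2.53 Å after the step. The angle C1-Cu4-I3 moves from 65° in the transition structure to 92° after the step. The angle N2-Cu4-C1 is 95° at the saddle point and 83° after the step. Cu4-N2 is 1.99 Å in the transition structure and 1.90 Å after the step.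

OrbMol v2 aims to copy ωB97M-V/def2-TZVPD; a small network taught at this level on like steps corrected the electronic energies. Zero-point energy is left out of the electronic energies. The scale is gas-phase electronic energy, from the starting form. The step takes a climb of 24.0 kcal/mol to the saddle point. The barrier starts from one conformer and arrangement of the partners, and a lower one is not ruled out. The end lies 19.2 kcal/mol above the start, and the end form carries an activation barrier of 4.8 kcal/mol for the way back.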